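`CS[C:7](=[S:8])[O:9][CH2:5][CH2:2]F>>CS[C:7]([SH:8])=[O:9].F[CH:2]=[CH2:5]`

`CS[C:7](=[S:8])[O:9][CH2:5][CH2:2]CC#N>>CS[C:7]([SH:8])=[O:9].N#CC[CH:2]=[CH2:5]`

One class holds both reactions shown: taken from left to right as drawn, either one is a Chugaev elimination.

The same reacting frame stands in both reactions: a thiocarbonyl carbon C7 that carries a methylsulfanyl group, the doubly bonded sulfur S8 and the oxygen O9, with O9 attached to the methylene carbon C5 and C5 attached to C2, which bears H2. In the fluoro member, the left-hand side is the single molecule `CS[C:7](=[S:8])[O:9][CH2:5][CH2:2]F`, and the right-hand side holds two molecules, `CS[C:7](=[O:9])[SH:8]` and `[CH2:5]=[CH:2]F`. In the cyanomethyl member, `CS[C:7](=[S:8])[O:9][CH2:5][CH2:2]CC#N` stands on the left-hand side, and `CS[C:7](=[O:9])[SH:8]` and `[CH2:5]=[CH:2]CC#N` stand on the right-hand side. In both members, H2-S8 forms, H2-C2 breaks and C5-O9 breaks. C2-C5 rises to a double bond, O9-C7 rises to a double bond, and C7-S8 drops to a single bond. The one group that is changed stands on C2, an atom whose bonds change, on each side of the reaction: a fluorine atom in the fluoro member and a cyanomethyl group in the cyanomethyl member. The cyanomethyl group is attached to C2 through its methylene carbon, and its cyano group lies beyond that carbon.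

Lower means more negative or less positive, and a lower member is named only where the two differ by more than 1.0 kcal/mol; the four numbers rest on the structures optimised at B3LYP-D3(BJ)/def2-SVP, on which the harmonic frequencies are computed at the same level; for both members the reaction energy is taken between the separate, relaxed molecules of the two sides, right-hand side less left-hand side; the reaction energies compared come from the single level B3LYP-D3(BJ)/def2-SVP, for the gas phase; free energy is meant at 298.15 K, with each molecule as an ideal gas at 1 atm; one molecule ends as two in both reactions: translation and rotation are gained at the cost of vibration, a gain of entropy that the free energy counts and the electronic energy does not. For the reaction energy in electronic energy the calculation returns 12.1 kcal/mol for the fluoro member and 16.0 kcal/mol for the cyanomethyl member; the difference comes to 3.9 kcal/mol, and the lower value belongs to the fluoro member. In free energy the fluoro member shows a reaction energy of -5.6 kcal/mol, the cyanomethyl member one of -2.4 kcal/mol; the fluoro member's reaction energy is the lower of the two, by 3.2 kcal/mol. The difference, the cyanomethyl member's reaction energy less the fluoro member's, is what a formal exchange would cost or give: the cyanomethyl member's reaction forwards together with the fluoro member's backwards. On going from electronic energy to free energy the reaction energy of the fluoro member shifts by -17.7 kcal/mol, the one of the cyanomethyl member by -18.4 kcal/mol; the difference between the two changes by 0.7 kcal/mol, from +3.9 kcal/mol to +3.2 kcal/mol. For 124 counted pairs from 141 reactions of the class, signs aside, the median is 18.4 kcal/mol for a reaction energy's shift and 0.6 kcal/mol for a difference's change, and 1.0 kcal/mol bounds the change in eight pairs out of ten; for the 96 pairs that can be ranked in electronic energy, the ranking in free energy is the same in 85, reversed in none and too close to call in 11; this pair is one of the pairs counted for the class. In the case of one more pair from this class, the difference in free energy can be put equal to the one in electronic energy, a rule that is off by 1.0 kcal/mol or less eight times out of ten; the lower member stays the lower in 85 of 96 pairs that can be ranked; a difference changes by 0.6 kcal/mol in the median, a reaction energy on its own shifts by 18.4 kcal/mol: at least twice as much; agreement between the two settings is counted; the accuracy of the harmonic treatment is a separate matter. In this pair the difference changes by 0.7 kcal/mol, within the rule's 1.0 kcal/mol; and the fluoro member keeps the lower reaction energy from electronic energy to free energy.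

How often such an estimate holds was counted on some computed cases of the class; for further cases it may hold less often.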